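Let us put the reaction on the board: `C12[C@](c3ccccn3)(C[C@H](C=C2)[OH:5])OC(=O)C=1.C1N(CCC1)c1cc[n+:1]([C:4](=O)C(C)C)cc1.C(C)([O-:6])=O>>n1c(cccc1)[C@@]12C[C@@H]([O:5][C:4](=O)C(C)C)C=CC2=CC(=O)O1.[OH:6]C(=O)C.c1c[n:1]ccc1N1CCCC1`. We read the left side. O5 is the hydroxyl oxygen of the substrate and carries H5. Its ring carbon is bonded to an alkene carbon on one side and to a ring methylene on the other. That methylene is bonded to the ring carbon bearing the pyridyl group and the lactone oxygen. In the isobutyryl pyrrolidinopyridinium, C4 is a carbonyl carbon with an isopropyl group. It is bonded to N1, the positively charged ring nitrogen, and the pyrrolidine ring stands para to N1. O6 is an oxygen of the acetate and bears the negative charge.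

The step is an acyl transfer from an acyl pyridinium ion to an alcohol, with a carboxylate taking the proton.

O5-C4 forms and H5-O6 forms; C4-N1 breaks and O5-H5 breaks. How far is H5 from each oxygen at the transition state? How long are the two bonds at C4 there? And how high is the barrier?

We begin with the bonds at H5, and the computation shows O5-H5 measuring 1.00 Å at the path's start. Beside that stand O5-H5 measuring 1.26 Å at the transition state and H5-O6 measuring 1.16 Å in the transition state. Then comes H5-O6 measuring 0.98 Å in the path's last minimum.

We want to know how far each bond has changed, and here GFN2-xTB supplied the Wiberg bond orders. The two bonds at H5 carry a bond order of 0.33 for O5-H5 at the saddle point and a bond order of 0.50 for H5-O6.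

Now we turn to C4, where the computed structure has C4-N1 measuring 1.47 Å at the start of the path. Beside that stand O5-C4 measuring 1.96 Å at the saddle point and C4-N1 measuring 1.53 Å in the transition structure. Then comes O5-C4 measuring 1.37 Å at the path's end. The bonds at C4 carry a bond order of 0.32 for O5-C4 at the transition state and a bond order of 0.81 for C4-N1.

What does this saddle point cost?

Both energies and geometries were taken from OrbMol v2, a neural network potential. The potential aims to copy ωB97M-V/def2-TZVPD. Each electronic energy carries a correction from a small network trained on similar steps at the potential's target DFT level.

For the energies, gas-phase electronic energy is meant, measured from the starting minimum; in that minimum the molecules lie together as a single complex. The calculation yields a barrier that comes to 10.3 kcal/mol. Just one starting conformer and arrangement of the partners was followed.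

And where do the products lie? For the whole step, the computed result is a reaction energy that comes to -16.7 kcal/mol between the minima at either end, where the products stay together as one complex. Zero-point energy is not part of the electronic energies, and a hydrogen moves in this step. At the end of this path the pyridine has left the carbon; a shallow tetrahedral adduct on the way is not ruled out at the reference level.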